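`CO[C:4]([CH:2]=[CH2:6])=[CH2:1].O=C1CC[CH:3]=[C:5]1Br`

The bonds of this step change in a ring of six reacting atoms at the saddle point, C1, C4, C2, C6, C3 and C5, and the reaction as drawn is `CO[C:4]([CH:2]=[CH2:6])=[CH2:1].O=C1CC[CH:3]=[C:5]1Br>>CO[C:4]1=[CH:2][CH2:6][C@@H:3]2CCC(=O)[C@:5]2(Br)[CH2:1]1`. The step drawn here, read from left to right, is a Diels-Alder reaction. In `[CH2:6]=[CH:2][C:4](=[CH2:1])OC` the methoxy group stands on C4, which is double-bonded to the methylene carbon C1, while C2 is double-bonded to the methylene carbon C6. In `O=C1CC[CH:3]=[C:5]1Br` the five-membered ring holds a carbonyl group, and C5, next to the carbonyl carbon, carries the bromine and is double-bonded to C3. The product is `CO[C:4]1=[CH:2][CH2:6][C@@H:3]2CCC(=O)[C@:5]2(Br)[CH2:1]1`. C6-C3 and C1-C5 form as two new bonds. C2-C4 rises to a double bond, and C6-C2, C4-C1 and C3-C5 each drop to a single bond. The transition state is endo: the rest of the dienophile's ring, the ring that holds C3 and C5, points towards the diene's two inner carbons, C2 and C4.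

The saddle point and the minima on both sides were optimised at B3LYP-D3(BJ)/def2-SVP, and every other level in this paragraph is a single point on those geometries. How high is the barrier of this step, and what reaction energy comes with it? Barriers are counted from the separated molecules; unless something else is named they are given in electronic energy, in the gas phase, at B3LYP-D3(BJ)/def2-SVP. The optimised structures give a 12.2 kcal/mol barrier at B3LYP-D3(BJ)/def2-SVP in the gas phase, in electronic energy, above the separated molecules. For the whole step the calculation finds a reaction energy of -44.2 kcal/mol at B3LYP-D3(BJ)/def2-SVP in the gas phase, in electronic energy, between the separate, relaxed molecules of the two sides.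

How far do these numbers differ when the basis set changes and the functional stays? Single points at the first such level yield an 11.7 kcal/mol barrier at B3LYP-D3(BJ)/6-31G(d)//B3LYP-D3(BJ)/def2-SVP in the gas phase, in electronic energy, above the separated molecules. The same single points carry a reaction energy of -43.5 kcal/mol at B3LYP-D3(BJ)/6-31G(d)//B3LYP-D3(BJ)/def2-SVP in the gas phase, in electronic energy, between the separate, relaxed molecules of the two sides. Set against B3LYP-D3(BJ)/def2-SVP, B3LYP-D3(BJ)/6-31G(d)//B3LYP-D3(BJ)/def2-SVP moves the barrier, counted from the separated molecules, by 0.5 kcal/mol, which counts as about the same, both in electronic energy in the gas phase. The second basis set brings a 17.2 kcal/mol barrier at B3LYP-D3(BJ)/def2-TZVP//B3LYP-D3(BJ)/def2-SVP in the gas phase, in electronic energy, above the separated molecules. Alongside it stands a reaction energy of -35.9 kcal/mol at B3LYP-D3(BJ)/def2-TZVP//B3LYP-D3(BJ)/def2-SVP in the gas phase, in electronic energy, between the separate, relaxed molecules of the two sides. Set against B3LYP-D3(BJ)/def2-SVP, B3LYP-D3(BJ)/def2-TZVP//B3LYP-D3(BJ)/def2-SVP raises the barrier, counted from the separated molecules, by 5.0 kcal/mol, both in electronic energy in the gas phase.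

What do the numbers become under another functional? Two levels remain, each with a functional of its own. The next single points give a 14.9 kcal/mol barrier at M06-2X/6-31G(d)//B3LYP-D3(BJ)/def2-SVP in the gas phase, in electronic energy, above the separated molecules. With them comes a reaction energy of -48.3 kcal/mol at M06-2X/6-31G(d)//B3LYP-D3(BJ)/def2-SVP in the gas phase, in electronic energy, between the separate, relaxed molecules of the two sides. Set against B3LYP-D3(BJ)/def2-SVP, M06-2X/6-31G(d)//B3LYP-D3(BJ)/def2-SVP raises the barrier, counted from the separated molecules, by 2.7 kcal/mol, both in electronic energy in the gas phase. The last set of single points gives a 10.3 kcal/mol barrier at PBE0-D3(BJ)/def2-SVP//B3LYP-D3(BJ)/def2-SVP in the gas phase, in electronic energy, above the separated molecules. Its counterpart for the whole step is a reaction energy of -53.5 kcal/mol at PBE0-D3(BJ)/def2-SVP//B3LYP-D3(BJ)/def2-SVP in the gas phase, in electronic energy, between the separate, relaxed molecules of the two sides. Set against B3LYP-D3(BJ)/def2-SVP, PBE0-D3(BJ)/def2-SVP//B3LYP-D3(BJ)/def2-SVP lowers the barrier, counted from the separated molecules, by 1.9 kcal/mol, both in electronic energy in the gas phase.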